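`O=[C:7]=[CH:9]N[CH:6]=[O:4]`

The ring in which the bonds change holds four atoms at the saddle point, C6, C9, C7 and O4, in the step `O=[C:7]=[CH:9]N[CH:6]=[O:4]>>O=[C:7]1[O:4][CH:6]2N[CH:9]12`. Sorted by what happens to the bonds, this step stands with steps that start from one molecule, from a public data set, recomputed at one level, in which likewise a carbon-carbon bond forms, a carbon-oxygen bond forms, a carbon-carbon double bond becomes a single bond and a carbon-oxygen double bond becomes a single bond. In the steps of one class the same bonds change and the same ones share an atom; the members have at most 9 non-hydrogen atoms. The reactant is one open chain with a reactive group at each end. At one end stands a ketene unit: C7 carries the terminal oxygen by a double bond and is doubly bonded to C9. C9 carries one hydrogen and the nitrogen. The nitrogen carries one hydrogen and links C9 to the other end, a formyl group, in which C6 carries one hydrogen and is doubly bonded to O4. Two bonds form in this step: C6-C9 forms between the formyl carbon and the ketene carbon that bears the nitrogen, and C7-O4 forms between the formyl oxygen and the central ketene carbon. C9-C7 drops to a single bond, and C6-O4 drops to a single bond. The product is bicyclic: a four-membered ring of one oxygen and three carbons shares the new C6-C9 bond with a three-membered ring closed by the nitrogen. C7 is now a ring carbonyl carbon bound to O4, C6 bears O4, the nitrogen, C9 and its hydrogen, and C9 bears C6, C7, the nitrogen and its hydrogen. One level throughout, B3LYP-D3(BJ)/def2-SVP, gas phase, geometries and harmonic frequencies included; in this class one molecule passes through the saddle point; each barrier is taken from the minimum at the reactant end of the path. At absolute zero the vibrations still hold energy, the zero-point energy; its change up to the saddle point corrects the electronic barrier. The electronic barrier of this step, 49.7 kcal/mol, becomes 49.3 kcal/mol with zero-point energy: the correction amounts to -0.4 kcal/mol. Over 107 counted steps of the class: a median correction of -1.6 kcal/mol, -2.5 kcal/mol to -1.0 kcal/mol for four in five; this step's correction lies over that range. On a further step of the class take 1.6 kcal/mol off the electronic barrier and keep a margin of 0.9 kcal/mol: that held in at least four of five counted steps. 49.7 kcal/mol less 1.6 kcal/mol leaves 48.1 kcal/mol; computed: 49.3 kcal/mol; the gap, 1.2 kcal/mol, lies outside the margin.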